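The reactant `C[S@:8](=[O:7])[C@@:4]1(C2CC2)CCCC[CH2:6]1` is a cyclohexane whose ring carbon C4 bears two groups, a cyclopropyl group and a methylsulfinyl group, and the sulfur of that group, S8, carries the oxygen O7 by a double bond. Next to C4 in the ring stands the methylene carbon C6, one of whose two hydrogens is named H6. The products are `C[S:8][OH:7]` and `C1CC[CH:6]=[C:4](C2CC2)C1`. The step drawn here, read from left to right, is a sulfoxide syn elimination. The C4-S8 bond breaks, which parts the sulfur fragment from the ring. The H6-C6 bond breaks as well, and H6 passes to O7, where the H6-O7 bond forms. C6-C4 rises to a double bond, which makes the ring a cyclohexene. In the sulfur product, methanesulfenic acid, S8 holds its methyl group and a sulfur-oxygen bond drawn single, double in the reactant. The stereocentre drawn at S8 carries no stereo mark in the products.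

The barriers told here are electronic energies, all at B3LYP-D3(BJ)/def2-SVP; the structures are the gas-phase ones throughout, and a solvent model is laid on them in single-point calculations; every barrier is taken from the reactant at its lowest located minimum. For this step a barrier of 23.0 kcal/mol in the gas phase stands beside one of 23.9 kcal/mol in a conductor-like polarizable continuum model of toluene: a change of +0.9 kcal/mol. Taking the 106 counted steps of the class together, the median of the shifts is +1.1 kcal/mol, and +0.4 kcal/mol to +1.6 kcal/mol is the span of eight in ten; this step belongs to those counted and lies within that span. For a further step that belongs to this class, the class's rule gives that step's barrier in the conductor-like model of toluene as the one in the gas phase plus 1.1 kcal/mol, plus or minus 0.7 kcal/mol, the farthest that the span runs from its median; such a margin leaves the continuum model's own error aside; at 0.7 kcal/mol the margin is over half of the median's 1.1 kcal/mol: the rule says which way the barrier shifts rather than how far. Worked through for this step, 23.0 kcal/mol plus 1.1 kcal/mol equals 24.1 kcal/mol, beside 23.9 kcal/mol computed in the conductor-like model of toluene, so that 0.2 kcal/mol lies between the two, inside the margin; without the 1.1 kcal/mol of the rule the gap is 0.9 kcal/mol. This step's gas-phase barrier is better taken from ωB97M-V/def2-TZVP, which on the same geometries gives 35.4 kcal/mol.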